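`C/[CH:3]=[N:1]\[C:5](C)=[CH:9]/C`

Ring of four atoms to keep in view: C3, N1, C5 and C9. All the bond changes of this step sit inside it. The reaction as drawn: `C/[CH:3]=[N:1]\[C:5](C)=[CH:9]/C>>C[CH:3]1[N:1]=[C:5](C)[CH:9]1C`.

Reading the left side along the chain: C3 carries a methyl group and a hydrogen and is double-bonded to N1; N1 is single-bonded to C5; C5 carries a methyl group and is double-bonded to C9; C9 carries a methyl group and a hydrogen. The two ends of that chain are C3 and C9. On the right side they are joined, so a ring closes. Bond by bond: C3-C9 is the new bond, C5-C9 drops to a single bond, C5-N1 rises to a double bond, and C3-N1 drops to a single bond. That is one bond formed, none broken, and three bonds changing order. N1 ends up between C3 and C5 in the ring, and C5 keeps its methyl group.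

One convention for anything said about bonds from here on: the bond orders are of Wiberg's kind, in the IAO basis. Following the path from the reactant end, the path runs in one stage. Where does the transition state lie? The transition state lies at 53% of the stretch of the path in which the bonds change. And what kind is it: early, central or late? Judged by how far the bond changes have come, the transition state is central.

The bond to track along the path is C3-C9, the only one drawn as new. At what share of the stretch is it midway through its change? C3-C9 is half changed at 52% of the stretch of the path in which the bonds change.

Energies come in now, and they need their convention: unless something else is named, an energy here is an electronic energy at B3LYP-D3(BJ)/def2-SVP in the gas phase, and a barrier is counted from the minimum at the reactant end of the path. At the saddle point the atoms to look at are C3 and C9. 53% into the stretch of the path in which the bonds change, the electronic energy at B3LYP-D3(BJ)/def2-SVP in the gas phase stands at 48.3 kcal/mol above the minimum at the reactant end of the path; C3-C9 is 2.21 Å long (bond order 0.51). How high is the barrier for closing the ring? The climb comes out as a 48.3 kcal/mol barrier in electronic energy above the minimum at the reactant end of the path at B3LYP-D3(BJ)/def2-SVP in the gas phase, with a 48.5 kcal/mol barrier in electronic energy above the minimum at the reactant end of the path at ωB97M-V/def2-TZVP//B3LYP-D3(BJ)/def2-SVP in the gas phase beside it.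

The next look goes to C3-C9 again. 99% into the stretch of the path in which the bonds change, the electronic energy at B3LYP-D3(BJ)/def2-SVP in the gas phase stands at 19.2 kcal/mol above the minimum at the reactant end of the path; C3-C9 is 1.72 Å long (bond order 0.91). The point at 99% of that stretch is not the path's end: its energy stands 14.8 kcal/mol above the minimum at the product end of the path. The calculation gives a 4.4 kcal/mol reaction energy in electronic energy between the minima at the two ends of the path at B3LYP-D3(BJ)/def2-SVP in the gas phase.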